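The forecaster had before it the drawn structures, the list of bonds that change, and the method to be used; it had no energy, no distance and no bond order from the calculation. The reactant is `OCC#CCO`, an alkyne with a hydroxymethyl group at each end. In the labelled reaction, `OC[C:3]#[C:5][CH2:1][OH:9]>>OC[C-:3]=[C:5]=[CH+:1].[OH2:9]`, carbon C1 carries both the hydrogen H1 and the hydroxyl oxygen O9. C1-H1 breaks, O9-C1 breaks, and O9-H1 forms, so water leaves and C1 is left with two bonds. The three reacting atoms C1, H1 and O9 make up a ring of three atoms at the transition state. The remaining fragment is drawn as `[CH+:1]=[C:5]=[C-:3]CO`, with a positive formal charge on C1 and a negative one on C3.

The forecaster reasoned that two sigma bonds at one carbon are given up while a single bond to oxygen is made. It expected the carbon left behind to be electron-deficient, and it judged that the step should therefore be among the costliest open to an alcohol. The forecaster pictured the hydrogen sliding across from carbon to oxygen while the carbon-oxygen distance stretched. The forecaster argued that a product so high in energy should impose its own likeness on the saddle point. The carbon-oxygen bond would then be all but severed there, and the hydrogen would have gone much of its way to oxygen. The forecaster held that the neighbouring alkynyl group would take something off the barrier that a plain alcohol should show. From this reasoning came its guesses for the barrier, for the position of the transition state, and for the two breaking bonds.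

The geometry comes before the energies. At the start the calculation gives C1-H1 measuring 1.11 Å at the reactant end of the path and O9-C1 measuring 1.41 Å. The saddle point it locates has lengths of 1.14 Å for O9-H1 and 1.34 Å for C1-H1 and 1.97 Å for O9-C1 at the transition state. How far each bond has changed calls for a convention: charges are IAO charges and bond orders are Wiberg bond orders in the IAO basis, at B3LYP-D3(BJ)/def2-SVP. On that footing the calculation finds that C1-H1 has covered 59% of the way to its product bond order at the transition state, and that O9-C1 has covered 53% of the way to its product bond order. For the new bond, O9-H1 has covered 56% of the way to its product bond order. The calculation also finds that on average the three forming and breaking bonds stand at 56% of their change in bond order. As to the course of the reaction, the path runs in one stage. The polarisation of the three-membered ring can be read from the charges, for which the calculation gives C1 with a charge of -0.24 e at the transition state and H1 with a charge of 0.31 e.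

The energies need their convention as well: unless something else is named, an energy here is an electronic energy at ωB97M-V/def2-TZVP on geometries from B3LYP-D3(BJ)/def2-SVP in the gas phase, and a barrier is counted from the minimum at the reactant end of the path. The calculation gives a barrier of 77.0 kcal/mol in electronic energy above the minimum at the reactant end of the path at ωB97M-V/def2-TZVP//B3LYP-D3(BJ)/def2-SVP in the gas phase. For the step as a whole it gives a reaction energy of 69.9 kcal/mol in electronic energy between the minima at the two ends of the path at ωB97M-V/def2-TZVP//B3LYP-D3(BJ)/def2-SVP in the gas phase.

The guesses can now be taken one at a time. On the energy, the blind forecast of 88.0 kcal/mol for the barrier in electronic energy above the minimum at the reactant end of the path at ωB97M-V/def2-TZVP//B3LYP-D3(BJ)/def2-SVP in the gas phase came out 11.0 kcal/mol too high. On the place of the saddle point along the path, the blind forecast that the transition state would be late does not hold: the saddle point is central. For the bond to hydrogen, the blind forecast of 1.40 Å for C1-H1 at the transition state came out 0.06 Å too long, which counts as a hit. For the bond to oxygen, the forecast of 1.95 Å for O9-C1 came out 0.02 Å too short, which counts as a hit.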